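I begin with what the forecaster had. It could see the structures, the bonds that change, the level and the medium. It saw no number of the calculation. I write the step down as it stood in front of it: `CC(=O)[CH:9]=[N+:3]=[N-:1].C[C:4]#[C:6]c1ccccn1>>CC(=O)[C@H:9]1[N:3]=[N:1][C:4](C)=[C:6]1c1ccccn1`.

The step drawn here, read from left to right, is a 1,3-dipolar cycloaddition of a diazo compound to an alkyne.

Partner A is `CC(=O)[CH:9]=[N+:3]=[N-:1]`, which bears N1, N3 and C9, and partner B is `C[C:4]#[C:6]c1ccccn1`, which bears C4 and C6.

I read the drawing atom by atom and commit to what it fixes. N1 is the terminal nitrogen of the diazo unit. N3 sits between N1 and C9. C9 carries the acetyl group and one hydrogen. C4 carries the methyl group. C6 carries the pyridine ring. Two bonds form, C9-C6 and N1-C4. They join C9, N3, N1, C4 and C6 into a ring of five atoms. In the drawn product N3 and N1 share a double bond, and so do C4 and C6, while C9-N3 has dropped from a double to a single bond.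

Now the reasoning from the structures alone. The forecaster reasoned that the acetyl group on C9 would lower the frontier orbitals of the dipole. It reasoned that the alkyne would then behave as the electron-rich partner. The forecaster expected the diazo carbon to be the better nucleophilic end, and it expected C6 beside the aryl ring to carry the larger coefficient, though it was probably mistaken about C6, since an aryl ring usually puts the larger coefficient on the far carbon, here C4. On the forecaster's premises, C9-C6 should be the shorter forming bond at the transition state, and N1-C4 should stand noticeably longer. The forecaster argued that the methyl group on C4 would add a cost to the barrier, and it argued that the acetyl group would somewhat deactivate the dipole as a donor. It expected the aryl conjugation and a strongly exothermic ring closure to pull the other way. From those distances the forecaster concluded that the transition state would be central.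

I turn to the calculation. The path has a single stage, and the saddle point has a single imaginary frequency of 457i cm-1. Its reacting atoms form a ring of five atoms. The carbonyl group on C9 is s-trans, with its oxygen on the side of its bond to C9 away from the double bond C9-N3.

I take the forming bonds one at a time. The saddle point has C9-C6 at 2.22 Å at the transition state. The forecast of 2.20 Å for C9-C6 came out 0.02 Å too short, which counts as a hit. Now the second forming bond, with N1-C4 at 2.23 Å. The forecast of 2.55 Å for N1-C4 came out 0.32 Å too long. For scale, the finished ring has C9-C6 at 1.49 Å at the product end of the path and N1-C4 at 1.43 Å.

Lengths alone leave me short of a measure, so I fix one: bond orders are Wiberg bond orders in the IAO basis and charges are IAO charges, at B3LYP-D3(BJ)/def2-SVP. The saddle point carries a bond order of 0.30 for C9-C6 at the transition state and a bond order of 0.29 for N1-C4. C9-C6 has made 30% of its change in bond order, and N1-C4 has made 26% of its change in bond order. On average the two forming bonds stand at 28% of their change in bond order. The blind forecast that the transition state would be central does not hold: this is an early transition state.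

The bonds of the two partners stand at a bond order of 1.27 for C9-N3 at the transition state, a bond order of 2.40 for C6-C4 and a bond order of 2.27 for N3-N1. In the imaginary mode, C9-C6 makes up 55% of the stretching of the two forming bonds in the imaginary mode, and N1-C4 makes up 45% of the stretching of the two forming bonds in the imaginary mode.

I look at charge next, on the atom that carries the acetyl group. C9 starts with a charge of -0.28 e on C9 at the reactant end of the path and reaches a charge of -0.16 e on C9 at the transition state. Partner A has given up 0.06 e of charge at the transition state, and partner B has taken up 0.06 e of charge at the transition state. The guess that the alkyne would behave as the electron-rich partner does not hold for this flow of charge, though it fits the orbital gaps. On the orbital side, the gap from the HOMO of partner A to the LUMO of partner B at B3LYP-D3(BJ)/def2-SVP, 5.7 eV, is larger than the gap from the HOMO of partner B to the LUMO of partner A at B3LYP-D3(BJ)/def2-SVP, 4.3 eV.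

Now I need energies, and I state their terms. The level is ωB97M-V/def2-TZVP//B3LYP-D3(BJ)/def2-SVP in the gas phase, the energies are given in electronic energy and a barrier is counted from the separated molecules, unless something else is named. I split the cost between the partners. The electronic distortion energy of partner B at B3LYP-D3(BJ)/def2-SVP in the gas phase, 12.3 kcal/mol, is smaller than that of partner A, 21.1 kcal/mol. The 21.1 kcal/mol of electronic energy to distort partner A, the 12.3 kcal/mol of electronic energy to distort partner B and the electronic interaction energy of -19.5 kcal/mol between them add up to the barrier of 13.9 kcal/mol in electronic energy above the separated molecules at B3LYP-D3(BJ)/def2-SVP in the gas phase.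

Last comes the height of the climb. On the geometries optimised at B3LYP-D3(BJ)/def2-SVP, the saddle point's and those of the minima on both sides, the barrier in electronic energy above the separated molecules in the gas phase comes to 13.9 kcal/mol at B3LYP-D3(BJ)/def2-SVP, 12.9 kcal/mol at B3LYP-D3(BJ)/6-31G(d), 18.8 kcal/mol at ωB97X-D/6-311+G(d,p), 21.2 kcal/mol at ωB97X-D/def2-TZVP and 18.0 kcal/mol at ωB97M-V/def2-TZVP. The blind forecast of 21.0 kcal/mol for the barrier in electronic energy above the separated molecules at ωB97M-V/def2-TZVP//B3LYP-D3(BJ)/def2-SVP in the gas phase came out 3.0 kcal/mol too high.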